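In `CCc1nc2c(C)cc(C)nc2n1Cc1ccc([C@H](c2cccc(C)c2)[CH:8]C(=O)O)cc1.COC(=O)[CH:6]=[CH2:2]>>CCc1nc2c(C)cc(C)nc2n1Cc1ccc([C@H](c2cccc(C)c2)[C@H:8](C(=O)O)[CH2:2][CH:6]C(=O)OC)cc1`, C8 carries the unpaired electron, the carboxylic acid group and one hydrogen, and its neighbour is a carbon bearing two aryl rings. In the methyl acrylate, C6 carries the ester group and C2 is an unsubstituted methylene end.

Which bonds change? C8-C2 forms and C2-C6 turns into a single bond. In the product, C6 carries the unpaired electron next to the ester group.

As drawn, the step is an addition of a carbon radical to an alkene with an acceptor group.

What would one expect from these structures alone? The forecaster argued that a sigma bond replacing a pi bond would make the step clearly exothermic. The forecaster reasoned that the loss of delocalisation at the starting radical would offset part of that gain. The forecaster judged that polar help would be limited for two poorly matched partners. The carbon bearing two aryl groups should also hinder the approach to C8. Loss of soft modes at the saddle point should add free energy to the barrier. The forecaster concluded that a strongly exothermic step would have an early transition state with a long forming bond.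

How far apart are the reacting atoms at the saddle point? In the calculation this structure has C8-C2 measuring 2.24 Å in the transition state and a C2-C6 distance of 1.36 Å in the transition state. The guess of 2.28 Å for C8-C2 ended up 0.04 Å too long.

What do the two sides of the step look like? For the alkene carbons, the optimised structures show C2-C6 at 1.32 Å at the reactant end of the path and a C2-C6 distance of 1.48 Å at the path's end. The new bond comes to a C8-C2 distance of 1.54 Å at the product end.

How high does the barrier lie, and where does the step finish? For the energies, gas-phase free energy (Grimme's treatment of low modes, at 298 K and 1 atm) is meant, measured from the partners' complex. Both geometries and energies come from OrbMol v2 (a neural network potential). This addition has a 7.6 kcal/mol barrier. On the height of the climb, the blind forecast of 10.0 kcal/mol for the barrier came out 2.4 kcal/mol too high. The step closes with a reaction energy that comes to -17.8 kcal/mol between the two end minima. The barrier is counted from one conformer and arrangement of the partners, and a lower one is not ruled out. The potential was fitted to ωB97M-V with def2-TZVPD.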